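`O=C[C@@:6]1(C(F)(F)F)[CH2:1][C:4](=O)[O:3]1`

What sits on the reacting atoms? C6 carries a formyl group and a trifluoromethyl group, C1 is a methylene, C4 is a carbonyl carbon, and O3 bridges C4 and C6. The reaction as drawn is `O=C[C@@:6]1(C(F)(F)F)[CH2:1][C:4](=O)[O:3]1>>O=C[C:6](C(F)(F)F)=[CH2:1].O=[C:4]=[O:3]`. The ring of the reactant has four atoms.

The step drawn here, read from left to right, is a loss of carbon dioxide from a beta-lactone ([2+2] cycloreversion to an alkene).

What must change? C1-C4 and C6-O3 break, C1-C6 rises to a double bond, and O3-C4 rises to a double bond.

How much would that cost? The forecaster reasoned that positive charge would build at C6 as the carbon-oxygen bond there stretched. The forecaster judged the formyl and trifluoromethyl groups to be strongly electron-withdrawing, so they should oppose that charge and make the saddle point costlier. The forecaster expected opening of the ring and conjugation in the product to help, but it thought the two groups would outweigh that help. The forecaster reasoned that loss of the ring and formation of carbon dioxide should make the step release energy, while the trade of two sigma bonds for two new pi bonds should limit the gain.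

Before any height can be judged, its terms must be fixed. Energies are given in electronic energy at ωB97M-V/def2-TZVP//B3LYP-D3(BJ)/def2-SVP in the gas phase, unless something else is named, and a barrier is counted from the reactant at its lowest located minimum.

The calculation finds a barrier of 47.4 kcal/mol in electronic energy above the reactant at its lowest located minimum at ωB97M-V/def2-TZVP//B3LYP-D3(BJ)/def2-SVP in the gas phase. The blind forecast of 40.0 kcal/mol for the barrier in electronic energy above the reactant at its lowest located minimum at ωB97M-V/def2-TZVP//B3LYP-D3(BJ)/def2-SVP in the gas phase lies 7.4 kcal/mol under the calculated value.

Does the height depend on the kind of energy quoted? Adding the vibrational ground state yields a barrier of 45.2 kcal/mol in electronic energy with zero-point energy above the reactant at its lowest located minimum at ωB97M-V/def2-TZVP//B3LYP-D3(BJ)/def2-SVP in the gas phase. The next kind brings a barrier of 45.4 kcal/mol in enthalpy above the reactant at its lowest located minimum at ωB97M-V/def2-TZVP//B3LYP-D3(BJ)/def2-SVP in the gas phase. One kind further stands a barrier of 44.9 kcal/mol in free energy (harmonic, 1 atm) above the reactant at its lowest located minimum at ωB97M-V/def2-TZVP//B3LYP-D3(BJ)/def2-SVP in the gas phase.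

What of the soft vibrations? The treatment of low modes after Grimme places each vibration's entropy between that of a harmonic oscillator and that of a free rotor, closer to the rotor the softer the vibration, and it leaves zero-point energy and enthalpy harmonic. Applied to this step, it brings a barrier of 44.8 kcal/mol in free energy (low modes after Grimme, 1 atm) above the reactant at its lowest located minimum at ωB97M-V/def2-TZVP//B3LYP-D3(BJ)/def2-SVP in the gas phase.

And the standard state? The two treatments come to a barrier of 44.9 kcal/mol in free energy (harmonic, 1 M) above the reactant at its lowest located minimum at ωB97M-V/def2-TZVP//B3LYP-D3(BJ)/def2-SVP in the gas phase and a barrier of 44.8 kcal/mol in free energy (low modes after Grimme, 1 M) above the reactant at its lowest located minimum at ωB97M-V/def2-TZVP//B3LYP-D3(BJ)/def2-SVP in the gas phase.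

From where should the count start? So far it has started from the reactant at its lowest located minimum. The path has a starting point of its own, and from there the calculation reports a barrier of 47.4 kcal/mol in electronic energy above the minimum at the reactant end of the path at ωB97M-V/def2-TZVP//B3LYP-D3(BJ)/def2-SVP in the gas phase.

Where does the step lead? The path ends in `C=C(C=O)C(F)(F)F` and `O=C=O`. The step closes with a reaction energy in electronic energy between the minima at the two ends of the path at B3LYP-D3(BJ)/def2-SVP in the gas phase that comes to -19.3 kcal/mol. Beside it stands a reaction energy in electronic energy between the minima at the two ends of the path at ωB97M-V/def2-TZVP//B3LYP-D3(BJ)/def2-SVP in the gas phase that comes to -16.3 kcal/mol. A third figure is a reaction energy in electronic energy between the separate, relaxed molecules of the two sides at ωB97M-V/def2-TZVP//B3LYP-D3(BJ)/def2-SVP in the gas phase that comes to -13.8 kcal/mol. The blind forecast of -12.0 kcal/mol for the reaction energy in electronic energy between the separate, relaxed molecules of the two sides at ωB97M-V/def2-TZVP//B3LYP-D3(BJ)/def2-SVP in the gas phase lies 1.8 kcal/mol over the calculated value and counts as a hit.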